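`CC[C@@:4]12O[C@@H:5]([CH:8]=[CH:2]1)[C:7](C(F)(F)F)=[C:3]2C(F)(F)F>>CC[c:4]1o[cH:5][cH:8][cH:2]1.FC(F)(F)[C:7]#[C:3]C(F)(F)F`

`FC(F)(F)[C:7]1=[C:3](C(F)(F)F)[C@@H:4]2O[C@H:5]1[CH:8]=[CH:2]2>>FC(F)(F)[C:7]#[C:3]C(F)(F)F.o1[cH:4][cH:2][cH:8][cH:5]1`

The two reactions drawn here belong to one class: read from left to right, each is a retro-Diels-Alder loss of an alkyne from a 7-oxanorbornadiene to a furan.

In the ethyl member and the hydrogen member alike, the reactant has the same bicyclic skeleton: a six-membered carbon ring bridged by a single oxygen atom. The oxygen links the two bridgehead carbons, C4 and C5. Two carbon bridges of two atoms each also run between them. One consists of C3 and C7, joined by a double bond, and each of these carbons carries a trifluoromethyl group. The other consists of C2 and C8, also joined by a double bond, and each of these carbons carries a hydrogen atom. C4 is bonded to C3 and C2, and C5 is bonded to C7 and C8.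

In both reactions C4-C3 and C5-C7 break, and no bond forms between atoms that were unbonded in the reactant. C4-C2 and C8-C5 rise to double bonds, C2-C8 drops to a single bond, and C7-C3 becomes a triple bond. The oxygen stays bonded to C4 and C5, and these atoms make up the furan ring with C2 and C8. C3 and C7 depart as an alkyne with a trifluoromethyl group at each end, the same product in both reactions.

The group that is changed stands on C4: an ethyl group in the ethyl member, a hydrogen atom in the hydrogen member. C4 is a bridgehead and loses a bond, and the group is attached directly to this reacting atom. C5, the other bridgehead, carries hydrogen in both members. The ethyl member gives a furan with the ethyl group on C4, and the hydrogen member gives the unsubstituted furan.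

Which barrier is the lower is said only for gaps over 1.0 kcal/mol; either member's barrier starts from the reactant at its lowest located minimum; the numbers compared are electronic energies in the gas phase; the geometries come from B3LYP-D3(BJ)/def2-SVP for both levels.

At B3LYP-D3(BJ)/def2-SVP the barrier is 32.1 kcal/mol for the ethyl member and 32.3 kcal/mol for the hydrogen member; at 0.2 kcal/mol apart the two are too close to call.

The ethyl member comes to a barrier of 28.9 kcal/mol at B3LYP-D3(BJ)/def2-TZVP, the hydrogen member to one of 30.2 kcal/mol; the ethyl member's is the lower by 1.3 kcal/mol.

Between B3LYP-D3(BJ)/def2-SVP and B3LYP-D3(BJ)/def2-TZVP the two barriers move by -3.2 kcal/mol (the ethyl member) and -2.1 kcal/mol (the hydrogen member); the gap, the hydrogen member's barrier less the ethyl member's, goes from +0.2 kcal/mol to +1.3 kcal/mol: a move of 1.1 kcal/mol.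

Over 202 counted pairs, made of 157 reactions of this class, by size, the median move is 1.6 kcal/mol for a barrier and 0.2 kcal/mol for a gap, and eight gaps of ten move by 0.4 kcal/mol or less; where the gap is called at B3LYP-D3(BJ)/def2-SVP, in 95 pairs, the order holds at B3LYP-D3(BJ)/def2-TZVP in 87, turns in none and is too close to call in 8; this pair is one of those counted.

For a further pair of this class, carry the gap over from B3LYP-D3(BJ)/def2-SVP to B3LYP-D3(BJ)/def2-TZVP unchanged and allow 0.4 kcal/mol, which covers eight cases of ten; against a gap's 0.2 kcal/mol, a barrier's own median move is 1.6 kcal/mol: twice as much or more; these numbers leave aside how near either level comes to the truth.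

This pair's own move of the gap, 1.1 kcal/mol, lies beyond the 0.4 kcal/mol that covers eight cases of ten; at B3LYP-D3(BJ)/def2-SVP the two are too close to call; at B3LYP-D3(BJ)/def2-TZVP the ethyl member has the lower barrier.

How often such an estimate holds was counted on some computed cases of the class; for further cases it may hold less often.

B3LYP-D3(BJ)/def2-TZVP puts the barriers too low: on the same geometries ωB97M-V/def2-TZVP gives 37.6 kcal/mol for the ethyl member and 37.9 kcal/mol for the hydrogen member. By those values the two barriers are too close to rank.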